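`C[C:8](C)=[N+:2](c1cccc(F)c1)[BH3-:5]>>C[CH:8](C)[N:2](c1cccc(F)c1)[BH2:5]`

`C[C:8](C)=[N+:2](Cc1ccccc1)[BH3-:5]>>C[CH:8](C)[N:2](Cc1ccccc1)[BH2:5]`

The two reactions shown share their class: either one, taken from left to right as drawn, is a hydride shift from boron to carbon in the Lewis adduct of a borane and an imine.

The single change between the two structures is the group on N2: a 3-fluorophenyl ring in the 3-fluorophenyl member, a benzyl group in the benzyl member. On the left-hand side of each reaction stands a neutral adduct with two formal charges, positive on N2 and negative on B5. B5 carries three hydrogens, H5 among them, and is bonded to N2; N2 is doubly bonded to C8, which bears two methyl groups. On the right-hand side stands a molecule with no formal charges, in which B5 carries two hydrogens and the former H5 sits on C8. In both reactions the H5-C8 bond is new, the B5-H5 bond is gone, and C8-N2 drops to a single bond. The varied group is bonded to N2 on both sides, and N2 is an atom whose bonds change; C8 and B5 are its neighbours. In the 3-fluorophenyl member a ring carbon is attached directly to N2, with the fluorine at the third ring position counted from that carbon. In the benzyl member a methylene carbon stands between N2 and a phenyl ring.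

Both reaction energies are defined alike: the difference between the reactant and the product, each at its lowest located minimum, with the left-hand side subtracted; what is compared throughout is the reaction energy at B3LYP-D3(BJ)/def2-SVP in the gas phase; lower means more negative or less positive, and a lower member is named only where the two differ by more than 1.0 kcal/mol; the same structures, optimised at B3LYP-D3(BJ)/def2-SVP, are used for both kinds of energy, and the harmonic frequencies come from that level; each free energy is that of ideal gases at 1 atm and 298.15 K. The 3-fluorophenyl member's reaction energy in electronic energy amounts to -24.2 kcal/mol, the benzyl member's to -23.1 kcal/mol; the two differ by 1.1 kcal/mol, with the 3-fluorophenyl member the lower. In free energy, -20.4 kcal/mol is computed as the reaction energy of the 3-fluorophenyl member, -20.3 kcal/mol as that of the benzyl member: too close to call, the difference being 0.1 kcal/mol. The benzyl member's reaction energy less the 3-fluorophenyl member's equals the energy of an exchange on paper, in which the benzyl member's reaction runs forwards and the 3-fluorophenyl member's backwards. Between electronic energy and free energy the shifts in reaction energy are +3.8 kcal/mol for the 3-fluorophenyl member, +2.8 kcal/mol for the benzyl member; the difference was +1.1 kcal/mol and becomes +0.1 kcal/mol: a change of 1.0 kcal/mol. For 115 pairs from 80 reactions of the class, signs aside, the median is 2.0 kcal/mol for a reaction energy's shift and 0.6 kcal/mol for a difference's change, and 1.2 kcal/mol bounds the change in eight pairs out of ten; of 79 pairs with a lower member in electronic energy, that member is still the lower in free energy in 63, the other one in none, and the call is too close in 16; this pair is part of that count. If the pair is a new one of this class, estimate the difference in free energy by the one in electronic energy; eight times out of ten the two lie within 1.2 kcal/mol; of the 79 ranked pairs the ranking survives in 63; the 0.6 kcal/mol of a difference compares with 2.0 kcal/mol for a reaction energy on its own: at least double; the accuracy of the harmonic treatment is not what these counts test. This pair: a change of 1.0 kcal/mol in the difference, within the 1.2 kcal/mol that covers eight pairs in ten; and a ranking is possible in electronic energy (the 3-fluorophenyl member lower) but not in free energy.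

How often such an estimate holds was counted on some computed cases of the class; for further cases it may hold less often.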